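`[H]/N=[C:6](/N)[N:8](N)/[C:7](C)=[N:5]/C`

The ring of atoms in which the bonds change has four members at the saddle point, C6, N8, C7 and N5, in the step `[H]/N=[C:6](/N)[N:8](N)/[C:7](C)=[N:5]/C>>[H]/N=[C:6](/N)[N:5](C)/[C:7](C)=[N:8]/N`. This step is classed by the bonds that change in it: a carbon-nitrogen bond forms, a carbon-nitrogen bond breaks, a carbon-nitrogen single bond becomes a double bond and a carbon-nitrogen double bond becomes a single bond; the other members are steps that start from one molecule, taken from a public data set and computed anew, that share this pattern. Membership goes by the changing bonds and by which of them share an atom, not by what else the molecule bears; the largest member has 9 non-hydrogen atoms. The reactant is an open chain in which N8 has three neighbours: C6, C7 and an amino group. C6 is joined to N8 by a single bond and also carries an amino group and an imino group, whose nitrogen bears one hydrogen. C7 is the other carbon on N8; it bears a methyl group and is double-bonded to N5. N5 has two neighbours, C7 and a methyl group. C6 and N5 are separated by N8 and C7 in the drawn chain and share no bond in the reactant. C6-N5 forms and N8-C6 breaks: C6, with its two nitrogen groups, changes partner from N8 to N5. In the same step, N8-C7 rises to a double bond and C7-N5 drops to a single bond. The product has N5 as the nitrogen with three neighbours, C6, C7 and the methyl group, while N8 now has two, C7 by the new double bond and the amino group. Measured from the minimum at the reactant end of the path, the two barriers share one level, B3LYP-D3(BJ)/def2-SVP in the gas phase, which also gave geometries and harmonic frequencies; in this class one molecule passes through the saddle point. No vibration is ever at rest; what all of them keep at absolute zero is the zero-point energy, and its change enters the barrier. This step's barrier is 44.7 kcal/mol in electronic energy and 42.8 kcal/mol with zero-point energy: a correction of -1.9 kcal/mol. 76 of this class's steps give a median correction of -2.2 kcal/mol; their middle four fifths span -3.1 kcal/mol to -1.5 kcal/mol; the step told here lies inside that range. The rule to carry over: electronic barrier less 2.2 kcal/mol gives the barrier with zero-point energy, within 0.9 kcal/mol for at least four in five counted steps. Applied here the rule yields 42.5 kcal/mol, the calculation 42.8 kcal/mol; that leaves 0.3 kcal/mol, which is inside the margin.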